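What do the two paths share? Both begin from the same pair of molecules, `O=[C:5]=[C:8](F)F` and `CC[C:6]#[C:3]Cl`. In the first, C5 is the carbonyl carbon and C8 carries the two fluorines. In the second, C6 carries the ethyl group and C3 carries the chlorine. Both paths join these molecules through two new bonds, each product is a four-membered ring, and in each of them C8-C5 drops to a single bond and C6-C3 drops to a double bond.

What, then, is left to choose? Only the pairing of the four carbons. In `O=[C:5]=[C:8](F)F.CC[C:6]#[C:3]Cl>>CC[C:6]1=[C:3](Cl)[C:8](F)(F)[C:5]1=O`, C5-C6 forms and C8-C3 forms: the ethyl-bearing carbon goes to the carbonyl carbon, and the product is `CCC1=C(Cl)C(F)(F)C1=O`. This is the lighter-group carbon to carbonyl carbon path. In `O=[C:5]=[C:8](F)F.CC[C:6]#[C:3]Cl>>CC[C:6]1=[C:3](Cl)[C:5](=O)[C:8]1(F)F`, C5-C3 forms and C8-C6 forms: the chlorine-bearing carbon goes to the carbonyl carbon, and the product is `CCC1=C(Cl)C(=O)C1(F)F`. This is the heavier-group carbon to carbonyl carbon path.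

A careful reader needs answers to three questions before saying anything about this fork. Where on each path does the transition state stand? How high is each barrier? Can the two barriers be told apart at all?

The position comes first, and it needs a yardstick: by bond order is meant the Wiberg bond order in the IAO basis, by charge the IAO charge, at B3LYP-D3(BJ)/def2-SVP. Measured in this way, the transition state is early in both paths.

Position is one matter and height another. How high does each transition state stand? Unless the sentence names something else, read every energy as electronic energy at ωB97M-V/def2-TZVP on geometries from B3LYP-D3(BJ)/def2-SVP in the gas phase and every barrier as measured from the separated molecules. The calculation has it that the barrier in electronic energy above the separated molecules at ωB97M-V/def2-TZVP//B3LYP-D3(BJ)/def2-SVP in the gas phase on the lighter-group carbon to carbonyl carbon path, 7.8 kcal/mol, and that on the heavier-group carbon to carbonyl carbon path, 7.1 kcal/mol, are about the same.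

Those are two separate values, and the sceptic wants the gap between them stated outright. Set side by side, the barrier in electronic energy above the separated molecules at ωB97M-V/def2-TZVP//B3LYP-D3(BJ)/def2-SVP in the gas phase of the heavier-group carbon to carbonyl carbon path and that of the lighter-group carbon to carbonyl carbon path lie 0.7 kcal/mol apart, which counts as about the same.

Does that gap allow a verdict? The heavier-group carbon to carbonyl carbon path and the lighter-group carbon to carbonyl carbon path lie too close to name a winner.

What, then, can be said of the transition states themselves? Take the two new bonds of the path that pairs C5 with C6. Which of them has come further? In the optimised structure, C5-C6 is further along than C8-C3 at the transition state of the lighter-group carbon to carbonyl carbon path.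

The same question goes to the rival pairing, with its own two bonds. Here the calculation finds that at the transition state of the heavier-group carbon to carbonyl carbon path, C8-C6 is less advanced than C5-C3.

Which measures do the two saddle points have in common? The two paths are about the same in the mean share of their change in bond order that the two forming bonds have made, the charge on C8, the charge on C5 and the synchronicity, all at the transition state.

And where do the charges stand on the two atoms of the former triple bond? One saddle point shows a charge of -0.02 e on C6 at the transition state of the lighter-group carbon to carbonyl carbon path beside a charge of -0.07 e on C3. The other shows a charge of -0.10 e on C3 at the transition state of the heavier-group carbon to carbonyl carbon path beside a charge of 0.04 e on C6.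

Do the products separate what the barriers leave open? The reaction energy in electronic energy between the separate, relaxed molecules of the two sides at ωB97M-V/def2-TZVP//B3LYP-D3(BJ)/def2-SVP in the gas phase on the lighter-group carbon to carbonyl carbon path, -80.2 kcal/mol, and that on the heavier-group carbon to carbonyl carbon path, -80.7 kcal/mol, are about the same.

One doubt remains: what becomes of the pair of barriers at the level that supplied the geometries? The barrier in electronic energy above the separated molecules at B3LYP-D3(BJ)/def2-SVP in the gas phase on the lighter-group carbon to carbonyl carbon path, 2.8 kcal/mol, and that on the heavier-group carbon to carbonyl carbon path, 2.9 kcal/mol, are about the same.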